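Let us start with what is on the board. The reactant is `O[C@@H]1CN=COC1`, a six-membered ring, and with labels it is `C1O[CH:6]=[N:3][CH2:4][C@H:7]1[OH:5]`. C7 is a ring carbon that carries the hydroxyl group, O5 with its hydrogen H5. Next to C7 in the ring sits the methylene carbon C4, which is bonded to N3. N3 is doubly bonded to C6, and C6 bears one hydrogen and is also bonded to the ring oxygen. On the other side, C7 is joined through an unlabelled methylene group to that same ring oxygen.

The product is `[CH2:4]=[N:3][CH2:6]OC[CH:7]=[O:5]`, an open chain. Reading the two drawings against each other, C6-H5 forms, O5-H5 breaks and C7-C4 breaks. O5-C7 rises to a double bond, which gives an aldehyde group at C7. N3-C4 rises to a double bond, and C6-N3 drops to a single bond. The reacting atoms H5, O5, C7, C4, N3 and C6 make up a ring of six atoms at the transition state.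

What would one expect from the drawings alone? The forecaster reasoned that the electrons would shift around this six-atom cycle in one go, so the path should have a single stage with no intermediate. The forecaster judged the balance of bonds made and bonds lost to be close to even, so the transition state should sit near the middle of the path. On the height of the climb, the forecaster thought that C6 would take up the hydrogen readily and that a lone pair on O5 would push the fragmentation along. It reasoned that the barrier should therefore lie somewhat below that of an all-carbon relative. On the sequence, the forecaster expected the hydrogen to move ahead of the heavy atoms, so O5-H5 should change before C7-C4.

Now we walk along the path. Two conventions: energies are given in electronic energy at B3LYP-D3(BJ)/def2-SVP in the gas phase, unless something else is named, and a barrier is counted from the minimum at the reactant end of the path. Also, the bond orders are of Wiberg's kind, in the IAO basis and the charges are IAO charges.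

We look at the three bonds that are made or broken as drawn, near the reactant end of the stretch: at 24% of the stretch of the path in which the bonds change the electronic energy at B3LYP-D3(BJ)/def2-SVP in the gas phase is 39.1 kcal/mol above the minimum at the reactant end of the path, with C6-H5 at 1.96 Å (bond order 0.04), O5-H5 at 0.98 Å (0.81), C7-C4 at 2.01 Å (0.78).

Where is the top? The calculation gives that the transition state comes at 66% of the stretch of the path in which the bonds change. Its height comes out as a 66.2 kcal/mol barrier in electronic energy above the minimum at the reactant end of the path at B3LYP-D3(BJ)/def2-SVP in the gas phase. Beside it, the calculation gives a 73.8 kcal/mol barrier in electronic energy above the minimum at the reactant end of the path at ωB97M-V/def2-TZVP//B3LYP-D3(BJ)/def2-SVP in the gas phase. On the height, then, the blind forecast of 42.0 kcal/mol for the barrier in electronic energy above the minimum at the reactant end of the path at B3LYP-D3(BJ)/def2-SVP in the gas phase came out 24.2 kcal/mol too low.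

How do the three bonds stand at the top? The calculation finds that at the transition state, C7-C4 is further along than O5-H5, and at the transition state, C6-H5 is less advanced than C7-C4. On the position of the top, the blind forecast that the transition state would be central holds: judged by how far the bond changes have come, the transition state is central.

Next we look at the same three bonds near the product end of the stretch: at 98% of the stretch of the path in which the bonds change the electronic energy at B3LYP-D3(BJ)/def2-SVP in the gas phase is 41.3 kcal/mol above the minimum at the reactant end of the path, with C6-H5 at 1.12 Å (bond order 0.86), O5-H5 at 1.84 Å (0.04), C7-C4 at 2.53 Å (0.05).

How many stages does the walk have? On that, the blind forecast that the path would run in one stage holds: the path has a single stage.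

That leaves the sequence of the hydrogen's departure and the opening of the ring. According to the calculation, O5-H5 reaches half of its change at 68% of the stretch of the path in which the bonds change, and C7-C4 reaches half of its change at 57% of that stretch. On the sequence: the blind forecast that O5-H5 would change before C7-C4 along the path has the numbers leaning against it: they put C7-C4 ahead, though not by enough on every measure for a firm call.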